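Look at the molecule with me before you think about any energy. The reactant is `O=[C:2](O)[O:1][CH2:6][OH:8]`. You see a carbonate carbon, C2, which carries a carbonyl oxygen, a hydroxyl group and the ester oxygen O1. O1 is bonded to the methylene carbon C6, and C6 carries the hydroxyl oxygen O8. The chain C2, O1, C6, O8 therefore holds all the reacting atoms.

What has to happen to reach `[O:1]=[CH2:6]` and `O=[C:2](O)[OH:8]`? Read the products. O8 now sits on C2, so C2-O8 forms. O1 has left the carbonate carbon, so C2-O1 breaks. The methylene carbon has given up its hydroxyl oxygen, so C6-O8 breaks. What is left between C6 and O1 is drawn as a carbonyl group: C6-O1 rises to a double bond. At the saddle point these reacting atoms form a ring of four atoms.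

Now the questions you can put to any such step. How high is the barrier? How does the product side stand in energy against the reactant side? And how does each of these numbers depend on the level that is named with it?

You need a convention before any number makes sense, and here it is: barriers are counted from the minimum at the reactant end of the path; unless something else is named they are given in electronic energy, in the gas phase, at B3LYP-D3(BJ)/def2-SVP. The saddle point and the minima on both sides were optimised at that level, and every other level is a single point on those structures.

Start with the geometry's own level. The calculation finds a barrier of 62.5 kcal/mol in electronic energy above the minimum at the reactant end of the path at B3LYP-D3(BJ)/def2-SVP in the gas phase. For the two ends of the path it returns an 11.1 kcal/mol reaction energy in electronic energy between the minima at the two ends of the path at B3LYP-D3(BJ)/def2-SVP in the gas phase.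

What does the dispersion term do here? Take it away and you have a barrier of 63.0 kcal/mol in electronic energy above the minimum at the reactant end of the path at B3LYP/def2-SVP//B3LYP-D3(BJ)/def2-SVP in the gas phase. Said as a shift, at B3LYP-D3(BJ)/def2-SVP, in electronic energy, the D3(BJ) dispersion term moves the barrier, counted from the minimum at the reactant end of the path, by 0.6 kcal/mol, which counts as about the same. For the two ends of the path you then have an 11.1 kcal/mol reaction energy in electronic energy between the minima at the two ends of the path at B3LYP/def2-SVP//B3LYP-D3(BJ)/def2-SVP in the gas phase.

Next level. On the same structures you get a barrier of 66.2 kcal/mol in electronic energy above the minimum at the reactant end of the path at M06-2X/def2-TZVP//B3LYP-D3(BJ)/def2-SVP in the gas phase. As for the shift, set against B3LYP-D3(BJ)/def2-SVP, M06-2X/def2-TZVP//B3LYP-D3(BJ)/def2-SVP raises the barrier, counted from the minimum at the reactant end of the path, by 3.7 kcal/mol, both in electronic energy in the gas phase. Beside it stands a 13.5 kcal/mol reaction energy in electronic energy between the minima at the two ends of the path at M06-2X/def2-TZVP//B3LYP-D3(BJ)/def2-SVP in the gas phase.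

And the remaining level? Its single points yield a barrier of 62.9 kcal/mol in electronic energy above the minimum at the reactant end of the path at ωB97M-V/def2-TZVP//B3LYP-D3(BJ)/def2-SVP in the gas phase. They also yield an 11.9 kcal/mol reaction energy in electronic energy between the minima at the two ends of the path at ωB97M-V/def2-TZVP//B3LYP-D3(BJ)/def2-SVP in the gas phase. For the barrier, set against B3LYP-D3(BJ)/def2-SVP, ωB97M-V/def2-TZVP//B3LYP-D3(BJ)/def2-SVP moves the barrier, counted from the minimum at the reactant end of the path, by 0.5 kcal/mol, which counts as about the same, both in electronic energy in the gas phase.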